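`C[S@:2]([CH2:7][C:9](CC#N)=[CH2:8])=[O:6]`

C8-O6 has to form and C7-S2 has to break, and I write the step down at once: `C[S@:2]([CH2:7][C:9](CC#N)=[CH2:8])=[O:6]>>C[S:2][O:6][CH2:8][C:9](CC#N)=[CH2:7]`.

I read the left side atom by atom. S2 carries a methyl group, a double bond to O6, and C7. C7 is a methylene joined to C9. C9 holds a double bond to C8, plus a methylene that bears the cyano group. C8 is the terminal methylene of that alkene. S2 is drawn with a set configuration on this side.

Now the right side. S2 keeps its methyl group and its link to O6, and it has lost C7. O6 now links S2 and C8. C8 is a methylene with a single bond to C9. C7 is the terminal methylene of the new alkene. The arm with the cyano group is the same on both sides. S2 is drawn with no set configuration here.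

So the drawn double bond has moved. C9-C7 rises to a double bond. C8-C9 drops to a single bond. S2-O6 drops to a single bond.

As drawn, from left to right, this step is a [2,3]-sigmatropic rearrangement of an allylic sulfoxide or selenoxide (the Mislow-Evans type).

I count along S2, O6, C8, C9 and C7. That makes five atoms, and the calculation has them as a ring at the transition state.

The structures have given me what they can. I fix my footing for the numbers. Energies are given in electronic energy at B3LYP-D3(BJ)/def2-SVP in the gas phase and a barrier is counted from the minimum at the reactant end of the path, unless something else is named. Bond orders are Wiberg bond orders in the IAO basis.

I take the two drawn bonds, C8-O6 and C7-S2. What are their distances on the way? At 50% of the stretch of the path in which the bonds change, the electronic energy at B3LYP-D3(BJ)/def2-SVP in the gas phase is 13.9 kcal/mol above the minimum at the reactant end of the path, with C8-O6 at 2.12 Å (bond order 0.32), C7-S2 at 2.44 Å (0.39).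

I turn to the saddle point itself. Where does the transition state lie? 53% of the stretch of the path in which the bonds change lies before the transition state.

How high does it stand? Computed, the climb comes out as a barrier of 14.0 kcal/mol above the minimum at the reactant end of the path, in electronic energy at B3LYP-D3(BJ)/def2-SVP in the gas phase. Beside it stands a barrier of 26.5 kcal/mol above the minimum at the reactant end of the path, in electronic energy at ωB97M-V/def2-TZVP//B3LYP-D3(BJ)/def2-SVP in the gas phase.

How far have the forming and breaking bonds come at the transition state? The two forming and breaking bonds have made 46% of their change in bond order at the transition state, on average: by that measure (under 40% early, over 60% late) it is central; where it lies on the way, in per cent of the stretch, is another measure. Along the path the bonds change in one stage.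

I go back to C8-O6 and C7-S2 once more. At 76% of the stretch of the path in which the bonds change, the electronic energy at B3LYP-D3(BJ)/def2-SVP in the gas phase is 8.8 kcal/mol above the minimum at the reactant end of the path, with C8-O6 at 1.73 Å (bond order 0.69), C7-S2 at 2.66 Å (0.16). From the point at 76% of that stretch the energy has 19.2 kcal/mol yet to fall to the minimum at the product end of the path. The calculation gives a reaction energy of -10.4 kcal/mol between the minima at the two ends of the path, in electronic energy at B3LYP-D3(BJ)/def2-SVP in the gas phase. The def2-SVP basis is too small for the bonds of oxidised sulfur. B3LYP-D3(BJ)/def2-SVP puts this step's reaction energy too low: on the same geometries ωB97M-V/def2-TZVP gives -0.1 kcal/mol. By experiment, the equilibrium between an allylic sulfoxide and its sulfenate usually lies on the side of the sulfoxide.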